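`[CH2:4](CCC[N:9](CC1CCNCC1)[C@H]1[C@@H](/C=C/c2ccccc2)C1)[Br:5]`

A: N9 carries three groups: a four-carbon chain, a cyclopropyl ring bearing the styryl group, and a methylene linked to a piperidine ring. The far carbon of that chain, C4, is a methylene bearing Br5. The step as drawn is `[CH2:4](CCC[N:9](CC1CCNCC1)[C@H]1[C@@H](/C=C/c2ccccc2)C1)[Br:5]>>[Br-:5].c1ccc(cc1)/C=C/[C@@H]1[C@H]([N+:9]2(CCC[CH2:4]2)CC2CCNCC2)C1`.

B: Which bonds change?

A: C4-N9 forms and Br5-C4 breaks. The change drawn is a ring closure in which an amine expels bromide from its own chain. The drawn product holds a new five-membered ring. Its nitrogen bears a formal positive charge, and bromide stands beside it as an anion.

B: What would one expect from the structures alone?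

A: The forecaster reasoned that a neutral molecule becoming an ion pair would have to pay for its separated charges. It thought the attraction between departing bromide and forming ammonium centre would be the only stabilisation at the transition state. The forecaster expected the cyclopropyl ring to make the lone pair of N9 somewhat less nucleophilic. It expected the good leaving group and the polarisable substituents to help in return.

B: And the shape of the transition state?

A: The forecaster pictured a late, product-like structure, with a stretched carbon-bromine bond and a fairly short carbon-nitrogen bond.

B: Now the structures themselves. What do the reacting bonds measure?

A: The reactant shows a Br5-C4 distance of 1.95 Å at the start of the path, and the product shows C4-N9 at 1.51 Å in the path's last minimum. The transition state has 2.02 Å for C4-N9 and 2.53 Å for Br5-C4 at the saddle point. The guess of 2.05 Å for C4-N9 lay 0.03 Å too long. For the breaking bond, the forecast of 2.55 Å for Br5-C4 was 0.02 Å too long.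

B: What else describes those two bonds there?

A: Bond orders are of Wiberg's kind, computed with GFN2-xTB. The saddle point carries C4-N9 with a bond order of 0.34 at the saddle point and Br5-C4 with a bond order of 0.53.

B: How large is the barrier?

A: Both geometries and energies stem from OrbMol v2, a neural network potential. The measure is gas-phase electronic energy, from the minimum on the reactant side, if nothing else is said. The calculation arrives at a 30.8 kcal/mol barrier. The blind forecast of 25.0 kcal/mol for the barrier turned out 5.8 kcal/mol too low. One starting conformer stands behind the barrier.

B: And where does the step finish?

A: The ring closure comes with a reaction energy that comes to 7.8 kcal/mol from one end of the path to the other, where the products stay together as an ion pair. The potential mimics ωB97M-V with def2-TZVPD. The reaction energy is uphill only because nothing solvates the ions in the gas phase: in a polar solvent such a ring closure runs downhill, to the ammonium salt.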